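Notes to self: one pair of starting structures, four paths. The dipole `CC(C)(C)[N+:5](=[CH2:7])[O-:3]` meets the alkene `N#CC[CH:9]=[CH2:2]`. In the dipole, N5 carries a tert-butyl group and stands between the methylene end C7 and the oxygen O3, with a formal plus on N5 and a formal minus on O3. In the alkene, C9 bears the cyanomethyl group and C2 is the bare methylene end.

The fork comes in two parts. One part is the pairing of the ends. C7 can bond to C9 and O3 to C2, as in `CC(C)(C)[N+:5](=[CH2:7])[O-:3].N#CC[CH:9]=[CH2:2]>>CC(C)(C)[N:5]1[CH2:7][C@H:9](CC#N)[CH2:2][O:3]1`; this pairing goes by the name substituted carbon at carbon. Or C7 can bond to C2 and O3 to C9, as in `CC(C)(C)[N+:5](=[CH2:7])[O-:3].N#CC[CH:9]=[CH2:2]>>CC(C)(C)[N:5]1[CH2:7][CH2:2][C@@H:9](CC#N)[O:3]1`, which goes by substituted carbon at oxygen. Two bonds form either way, and the product has a ring of five atoms.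

Reading round the ring of `CC(C)(C)[N:5]1[CH2:7][C@H:9](CC#N)[CH2:2][O:3]1` gives N5, C7, C9, C2, O3, so the carbon with the cyanomethyl group has two carbon neighbours in the ring. Reading round the ring of `CC(C)(C)[N:5]1[CH2:7][CH2:2][C@@H:9](CC#N)[O:3]1` gives N5, C7, C2, C9, O3, so that carbon is bonded to oxygen. On the first pairing, C7-N5 drops to a single bond, and so does C9-C2.

The other part of the fork is a name. Each pairing comes as exo and as endo, with cyanomethyl as the reference group and the same bonds drawn under both names.

Open questions: how long are the new bonds at each transition state, how high is each barrier, and what do the two pairings and the two names each change?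

Geometry comes next, and the reacting atoms form a ring of five atoms at all four saddle points. By bond order is meant the Wiberg bond order in the IAO basis, by charge the IAO charge, at B3LYP-D3(BJ)/def2-SVP. Taking the paths one at a time, the saddle point has 2.14 Å for C7-C9 and 2.07 Å for O3-C2 at the transition state of the exo substituted carbon at carbon path. C7-C9 and O3-C2 are about equally far along at the transition state of the exo substituted carbon at carbon path. The endo version has 2.12 Å for C7-C9 and 2.02 Å for O3-C2 at the transition state of the endo substituted carbon at carbon path. With the pairing swapped, the new bonds stand at 2.11 Å for C7-C2 and 2.11 Å for O3-C9 at the transition state of the exo substituted carbon at oxygen path. The endo version of that pairing shows 2.09 Å for C7-C2 and 2.10 Å for O3-C9 at the transition state of the endo substituted carbon at oxygen path. The transition state is central in all four paths.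

Now the heights. Unless the sentence names something else, read every energy as electronic energy at ωB97M-V/def2-TZVP on geometries from B3LYP-D3(BJ)/def2-SVP in the gas phase and every barrier as measured from the separated molecules. In the same order as the geometries, the path taken up first has a barrier of 12.8 kcal/mol in electronic energy above the separated molecules at ωB97M-V/def2-TZVP//B3LYP-D3(BJ)/def2-SVP in the gas phase on the exo substituted carbon at carbon path. Its endo version has a barrier of 13.3 kcal/mol in electronic energy above the separated molecules at ωB97M-V/def2-TZVP//B3LYP-D3(BJ)/def2-SVP in the gas phase on the endo substituted carbon at carbon path. For the swapped pairing, the calculation gives a barrier of 8.5 kcal/mol in electronic energy above the separated molecules at ωB97M-V/def2-TZVP//B3LYP-D3(BJ)/def2-SVP in the gas phase on the exo substituted carbon at oxygen path. Its endo version comes to a barrier of 13.9 kcal/mol in electronic energy above the separated molecules at ωB97M-V/def2-TZVP//B3LYP-D3(BJ)/def2-SVP in the gas phase on the endo substituted carbon at oxygen path.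

Verdict, starting with the two exo paths: going from the exo substituted carbon at oxygen path to the exo substituted carbon at carbon path raises the barrier in electronic energy above the separated molecules at ωB97M-V/def2-TZVP//B3LYP-D3(BJ)/def2-SVP in the gas phase by 4.3 kcal/mol, from 8.5 kcal/mol to 12.8 kcal/mol. The exo substituted carbon at oxygen path is favoured over the exo substituted carbon at carbon path, of the paths computed. Across all four, the lowest barrier in electronic energy above the separated molecules at ωB97M-V/def2-TZVP//B3LYP-D3(BJ)/def2-SVP in the gas phase in the series is 8.5 kcal/mol, on the exo substituted carbon at oxygen path, and the barriers span a range of 5.4 kcal/mol between the lowest and the highest value of the barrier in electronic energy above the separated molecules at ωB97M-V/def2-TZVP//B3LYP-D3(BJ)/def2-SVP in the gas phase in the series.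

What about the two names at one pairing? At oxygen, going from the endo substituted carbon at oxygen path to the exo substituted carbon at oxygen path lowers the barrier in electronic energy above the separated molecules at ωB97M-V/def2-TZVP//B3LYP-D3(BJ)/def2-SVP in the gas phase by 5.4 kcal/mol, from 13.9 kcal/mol to 8.5 kcal/mol. And the two endo paths, set side by side? Here the barrier in electronic energy above the separated molecules at ωB97M-V/def2-TZVP//B3LYP-D3(BJ)/def2-SVP in the gas phase on the endo substituted carbon at oxygen path, 13.9 kcal/mol, and that on the endo substituted carbon at carbon path, 13.3 kcal/mol, are about the same.

Charges on the alkene carbons go in the notes too: C9 with a charge of -0.17 e at the transition state of the exo substituted carbon at carbon path, beside C2 with a charge of -0.21 e. Those two atoms appear as C9 with a charge of -0.07 e at the transition state of the exo substituted carbon at oxygen path, beside C2 with a charge of -0.33 e.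

Turning to the product side: in rising order of the reaction energy in electronic energy between the separate, relaxed molecules of the two sides at ωB97M-V/def2-TZVP//B3LYP-D3(BJ)/def2-SVP in the gas phase: the endo substituted carbon at oxygen path, -35.6 kcal/mol, and the exo substituted carbon at oxygen path, -35.6 kcal/mol, and the endo substituted carbon at carbon path, -34.7 kcal/mol, and the exo substituted carbon at carbon path, -34.7 kcal/mol, about the same.

One note for later on the exo pair is a barrier of 3.4 kcal/mol in electronic energy above the separated molecules at B3LYP-D3(BJ)/def2-SVP in the gas phase on the exo substituted carbon at oxygen path. Its counterpart is a barrier of 7.9 kcal/mol in electronic energy above the separated molecules at B3LYP-D3(BJ)/def2-SVP in the gas phase on the exo substituted carbon at carbon path.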